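What does the transition state of the step `N#C[C:6]([CH:5]=[CH2:9])=[CH2:8].COC[CH:2]=[S:3]>>COC[C@@H:2]1[CH2:8][C:6](C#N)=[CH:5][CH2:9][S:3]1` look like, and how high is its barrier?

The step drawn here, read from left to right, is a hetero-Diels-Alder reaction of a diene with a thiocarbonyl compound.

Partner A is `[CH2:9]=[CH:5][C:6](=[CH2:8])C#N`, which bears C5, C6, C8 and C9, and partner B is `COC[CH:2]=[S:3]`, which bears C2 and S3. C8 and C9 are the two methylene ends of partner A, C6 carries the cyano group and C5 a single hydrogen. In partner B, C2 carries the methoxymethyl group and a double bond to S3. Two bonds have to form, C8-C2 and C9-S3, and none has to break. C2-S3 drops to a single bond, C8-C6 drops to a single bond, C5-C9 drops to a single bond and C6-C5 rises to a double bond. The product ring has six atoms: S3, C2, C8, C6, C5 and C9. Two questions stay open: do the new bonds keep pace with each other, and which partner gives up electrons?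

At the transition state the reacting atoms form a ring of six atoms, exo with the methoxymethyl group as reference. The optimised structure has 2.33 Å for C8-C2 and 2.56 Å for C9-S3 at the transition state. The same bonds reach C8-C2 measuring 1.54 Å at the product end of the path and C9-S3 measuring 1.85 Å.

To gauge progress along the path, note that by bond order is meant the Wiberg bond order in the IAO basis, by charge the IAO charge, at B3LYP-D3(BJ)/def2-SVP. How far has each new bond come? C8-C2 has made 30% of its change in bond order at the transition state, and C9-S3 has made 30% of its change in bond order. C8-C2 and C9-S3 are about equally far along at the transition state. Of the bonds drawn double in the reactants, the saddle point shows a C2-S3 bond order of 1.58 at the transition state, a C8-C6 bond order of 1.51 and a C5-C9 bond order of 1.60. The path runs in one stage, and this is an early transition state.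

Which partner gives up electrons? Partner A has given up 0.09 e of charge at the transition state, and partner B has taken up 0.09 e of charge at the transition state.

Now the energies: what follows is electronic energy at ωB97M-V/def2-TZVP on geometries from B3LYP-D3(BJ)/def2-SVP in the gas phase, with each barrier counted from the separated molecules, wherever nothing else is named. What does it cost to bend each partner into shape? The electronic distortion energy of partner B at B3LYP-D3(BJ)/def2-SVP in the gas phase, 5.9 kcal/mol, is smaller than that of partner A, 12.0 kcal/mol. Against this stands an electronic interaction energy of -15.8 kcal/mol between the two distorted partners at the transition state at B3LYP-D3(BJ)/def2-SVP in the gas phase.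

How high is the step? The calculation gives a barrier of 9.0 kcal/mol in electronic energy above the separated molecules at ωB97M-V/def2-TZVP//B3LYP-D3(BJ)/def2-SVP in the gas phase.

Where does the step end? The two sides are separated by a -47.4 kcal/mol reaction energy in electronic energy between the separate, relaxed molecules of the two sides at ωB97M-V/def2-TZVP//B3LYP-D3(BJ)/def2-SVP in the gas phase.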